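`CO[C:4](C)=[C:2]=O.FC(F)[CH:9]=[O:6]`

Two bonds have to be made in this step: C4-C9 forms and C2-O6 forms. In the same step C4-C2 drops to a single bond and C9-O6 drops to a single bond. The partners are the ketene `CO[C:4](C)=[C:2]=O`, in which C4 carries the methoxy and methyl groups and C2 is the carbonyl carbon, and the aldehyde `[O:6]=[CH:9]C(F)F`, in which C9 carries the difluoromethyl group and O6 is the carbonyl oxygen. The drawn product `CO[C@@]1(C)C(=O)O[C@H]1C(F)F` contains a four-membered ring.

The saddle point and the minima on both sides were optimised at B3LYP-D3(BJ)/def2-SVP in the gas phase; every other level named here is a single point on those geometries. How high is the barrier of this one saddle point at each level, and what becomes of the reaction energy? Energies are given in electronic energy at B3LYP-D3(BJ)/def2-SVP in the gas phase, unless something else is named, and a barrier is counted from the separated molecules.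

Take first the two other levels that share the basis set of the geometry's own level. In electronic energy in the gas phase, the change from B3LYP-D3(BJ)/def2-SVP to B3LYP/def2-SVP//B3LYP-D3(BJ)/def2-SVP raises the barrier, counted from the separated molecules, by 6.7 kcal/mol. With another functional on that basis set, in electronic energy in the gas phase, the change from B3LYP-D3(BJ)/def2-SVP to PBE0-D3(BJ)/def2-SVP//B3LYP-D3(BJ)/def2-SVP lowers the barrier, counted from the separated molecules, by 1.7 kcal/mol. The last level has a different functional and a different basis set, and here in electronic energy in the gas phase, the change from B3LYP-D3(BJ)/def2-SVP to M06-2X/6-31G(d)//B3LYP-D3(BJ)/def2-SVP raises the barrier, counted from the separated molecules, by 2.0 kcal/mol.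

Now the barriers themselves, in the same order, beginning from the geometry's own level. The reference is a barrier of 14.8 kcal/mol in electronic energy above the separated molecules at B3LYP-D3(BJ)/def2-SVP in the gas phase. Beside it stands a barrier of 21.5 kcal/mol in electronic energy above the separated molecules at B3LYP/def2-SVP//B3LYP-D3(BJ)/def2-SVP in the gas phase. The same saddle point also carries a barrier of 13.0 kcal/mol in electronic energy above the separated molecules at PBE0-D3(BJ)/def2-SVP//B3LYP-D3(BJ)/def2-SVP in the gas phase. Last comes a barrier of 16.8 kcal/mol in electronic energy above the separated molecules at M06-2X/6-31G(d)//B3LYP-D3(BJ)/def2-SVP in the gas phase.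

Now the reaction energies, in that order again. The reference here is a reaction energy of -47.4 kcal/mol in electronic energy between the separate, relaxed molecules of the two sides at B3LYP-D3(BJ)/def2-SVP in the gas phase. Beside it stands a reaction energy of -41.7 kcal/mol in electronic energy between the separate, relaxed molecules of the two sides at B3LYP/def2-SVP//B3LYP-D3(BJ)/def2-SVP in the gas phase. The same step also carries a reaction energy of -55.5 kcal/mol in electronic energy between the separate, relaxed molecules of the two sides at PBE0-D3(BJ)/def2-SVP//B3LYP-D3(BJ)/def2-SVP in the gas phase. Last comes a reaction energy of -52.7 kcal/mol in electronic energy between the separate, relaxed molecules of the two sides at M06-2X/6-31G(d)//B3LYP-D3(BJ)/def2-SVP in the gas phase.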